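Look at the two open chains before anything else. The hydrogen member is `C[C:2]([CH:6]=[CH2:7])=[C:9](N)N` and the amino member is `C[C:2]([C:6](N)=[CH2:7])=[C:9](N)N`. In both, C9 bears two amino groups, C2 bears a methyl group, and C7 is a plain methylene end. What must happen? C9-C7 forms and closes a ring of four carbons, as in `C[C:2]([CH:6]=[CH2:7])=[C:9](N)N>>C[C:2]1=[CH:6][CH2:7][C:9]1(N)N`. C9-C2 drops to a single bond, C2-C6 rises to a double bond, and C6-C7 drops to a single bond.

Where does the one change sit? On C6, which is bonded to C7 and C2. C6 itself receives no new bond; it stands next to an end of the new bond.

What would you guess from the drawings alone? The forecaster reasoned that the parent framework should govern the barrier and that the group on C6 could shift it only within limits. It reasoned that an amino group on C6 would conjugate with the diene and would stabilise the open form. The forecaster thought that this conjugation would be partly broken on the way to the ring. It argued that the lone pair of the amino group on C6 would then push density toward termini that it pictured as already rich in electrons, though it was probably mistaken about C9: of the two ends, resonance from the amino groups enriches only C7. The amino member was expected to give up stabilisation in the reactant and to get nothing back at the top. The forecaster expected the hydrogen member to have the lower barrier.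

A convention before any energy: unless something else is named, an energy here is an electronic energy at ωB97M-V/def2-TZVP on geometries from B3LYP-D3(BJ)/def2-SVP in the gas phase, and a barrier is counted from the minimum at the reactant end of the path. On the order of the two members, the blind forecast that the hydrogen member would have the lower barrier does not hold: the barrier in electronic energy above the minimum at the reactant end of the path at ωB97M-V/def2-TZVP//B3LYP-D3(BJ)/def2-SVP in the gas phase for the amino member, 40.4 kcal/mol, is lower than that for the hydrogen member, 43.0 kcal/mol. From one member to the other, the barrier in electronic energy above the minimum at the reactant end of the path at ωB97M-V/def2-TZVP//B3LYP-D3(BJ)/def2-SVP in the gas phase of the amino member lies 2.6 kcal/mol below that of the hydrogen member. The blind forecast of 1.5 kcal/mol for the gap by which the hydrogen member would lie below the other, both barriers taken in electronic energy above the minimum at the reactant end of the path at ωB97M-V/def2-TZVP//B3LYP-D3(BJ)/def2-SVP in the gas phase, came out 4.1 kcal/mol too large.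

Where does each step end? In the calculation, the reaction energy in electronic energy between the minima at the two ends of the path at ωB97M-V/def2-TZVP//B3LYP-D3(BJ)/def2-SVP in the gas phase for the hydrogen member, 9.6 kcal/mol, and that for the amino member, 9.3 kcal/mol, are about the same. As for the place of the saddle point along the path, the transition state is central in both members.

Now you can look at the two ends of the new bond, one atom at a time. A word on definitions: bond orders are Wiberg bond orders in the IAO basis and charges are IAO charges, at B3LYP-D3(BJ)/def2-SVP. Take C9, the carbon with the two amino groups: the charge on C9 at the transition state of the hydrogen member, 0.26 e, and that at the transition state of the amino member, 0.28 e, are about the same. Then turn to C7, the neighbour of the varied position: the charge on C7 at the transition state of the amino member, -0.46 e, is more negative than that at the transition state of the hydrogen member, -0.40 e.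

Which charge goes with the barrier in this pair?

In this pair the lower barrier in electronic energy above the minimum at the reactant end of the path at ωB97M-V/def2-TZVP//B3LYP-D3(BJ)/def2-SVP in the gas phase goes with the more negative charge on C7 at the transition state.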